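Trust nothing but the drawing at the outset, and read it atom by atom: `COC(=O)C[C:3]#[N+:9][S-:2].C/[CH:4]=[CH:8]/CC#N>>COC(=O)C[C:3]1=[N:9][S:2][C@@H:4](C)[C@@H:8]1CC#N`. C3 carries a methylene group, and that methylene group carries the methyl ester. C3 is triply bonded to N9, which bears the formal plus charge, and N9 is bonded to S2, which bears the formal minus charge. In the other partner, `C/[CH:4]=[CH:8]/CC#N`, the double bond runs between C4 and C8. C4 carries a methyl group and one hydrogen. C8 carries one hydrogen and a methylene group, with the cyano group on that methylene group.

As drawn, from left to right, this step is a 1,3-dipolar cycloaddition of a nitrile sulfide to an alkene.

Which bonds must change? The drawing answers that much. C3-C8 forms and S2-C4 forms, so two new bonds join the partners, one at each carbon of the alkene. C8-C4 drops to a single bond. C3-N9 is triple on the left side and double on the right.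

The molecule on the right holds a five-membered ring, made of one sulfur, one nitrogen and three carbons. The ester group and the cyano group stay as drawn on their methylene groups, outside the ring, and the methyl group stays on C4.

Distances and energies lie outside the drawing, and the calculation has to supply them. Unless something else is named, an energy here is an electronic energy at B3LYP-D3(BJ)/def2-SVP in the gas phase, and a barrier is counted from the complex of the two partners. The bond orders are of Wiberg's kind, in the IAO basis.

Start with the atoms that have to meet. What separates C3 from C8, and S2 from C4, at a point on the climb? At 26% of the stretch of the path in which the bonds change the electronic energy at B3LYP-D3(BJ)/def2-SVP in the gas phase is 13.8 kcal/mol above the complex of the two partners, with C3-C8 at 2.38 Å (bond order 0.18), S2-C4 at 2.80 Å (0.18).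

And where, on that same stretch, does the transition state lie? The transition state lies at 35% of the stretch of the path in which the bonds change.

How high does it stand? The calculation gives a 14.5 kcal/mol barrier in electronic energy above the complex of the two partners at B3LYP-D3(BJ)/def2-SVP in the gas phase. Beside it stands a 17.9 kcal/mol barrier in electronic energy above the complex of the two partners at ωB97M-V/def2-TZVP//B3LYP-D3(BJ)/def2-SVP in the gas phase.

A place on the stretch is one measure, so test it with another: how far have the bond changes come at the transition state? Judged by how far the bond changes have come at the transition state, 28% on average (under 40% early, over 60% late), the transition state is early; the per cent of the stretch says where it lies on the way, which is another measure. Along the path the bonds change in one stage.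

Then, on the far side of the transition state, what do C3-C8 and S2-C4 measure? At 98% of the stretch of the path in which the bonds change the electronic energy at B3LYP-D3(BJ)/def2-SVP in the gas phase is 24.7 kcal/mol below the complex of the two partners, with C3-C8 at 1.56 Å (bond order 0.95), S2-C4 at 2.14 Å (0.86). The point at 98% of that stretch is not the path's end: its energy stands 10.0 kcal/mol above the minimum at the product end of the path. The calculation finds a reaction energy in electronic energy between the minima at the two ends of the path at B3LYP-D3(BJ)/def2-SVP in the gas phase that comes to -34.7 kcal/mol. B3LYP-D3(BJ)/def2-SVP puts this step's reaction energy too high: on the same geometries ωB97M-V/def2-TZVP gives -43.5 kcal/mol.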